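How high is the barrier for this step at a rhodium complex of a thiophene amide? The step is drawn here: `[Rh+:2]<-1<-2<-3<-4(<-[c]5([c]1([c]4(C)[c-]3(C)[c]25C)C)C)([O:1]C(=[O:5])C)[N:3](C(=O)c1sc(c[cH:6]1)-c1cc(ccc1Cl)Cl)OC>>[Rh+:2]<-1<-2<-3<-45(<-[c]6([c]4(C)[c]3([c]2([c-]16C)C)C)C)(<-[O:1]=C(C)[OH:5])[N:3](C(=O)c1[c:6]5cc(s1)-c1cc(Cl)ccc1Cl)OC`

What happens here is a metalation of an aromatic carbon by rhodium, with the proton passed to a bound carboxylate. By the drawing, Rh2-C6 and H6-O5 form, and C6-H6 breaks. At the start Rh2 holds pentamethylcyclopentadienyl and acetate. N3 also sits on the metal, and it carries a methoxy group and the carbonyl of the amide. That carbonyl carbon is attached to the thiophene carbon bonded to both C6 and the ring sulfur, and the carbon on the far side of the sulfur carries a phenyl ring with two chlorines. O1 is the acetate oxygen on the metal, and O5 is its partner, off the metal. It is not drawn, but at the start C6 is in contact with Rh2. The whole is neutral, as the charges drawn on the metal and on its ring cancel. After the step, Rh2, N3, the amide carbon, its thiophene carbon and C6 form a five-membered ring, and the acetate has become acetic acid held through O1. OrbMol v2 (a neural network potential) supplied both energies and geometries.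

A forecaster was given the kind of step, the drawing and a short note on the start, and no number. It took the metal to be electron-rich yet cationic in character, and it saw O5 placed as an internal base, reaching H6 through a six-membered arrangement, with C6 already near Rh2 and H6 shared between C6 and O5 in the transition state. It judged the starting contact of C6 to be weak, held off by the crowded, strongly donating ring, with little stabilization lost or gained there. It counted C6 as fairly acidic, lying next to the electron-withdrawing amide carbonyl in an electron-rich heteroaryl ring that could interact with the metal, and it gave the distant dichlorophenyl group only mild withdrawal and no steric role. Against these helps it set the strain of closing a five-membered metallacycle fused to the thiophene, the distortion the acetate had to pay for, and separated charge left unrelieved in the gas phase. It settled on a moderate barrier, with the bond from Rh2 to C6 well advanced at the transition state and C6-H6 substantially stretched, H6 moving about midway.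

Now to the calculation. The start is the form with one arm of the carboxylate free, and the cost of getting there from the chelate is left out. OrbMol v2 aims to copy ωB97M-V/def2-TZVPD; a small network taught at this level on like steps corrected its electronic energies. Zero-point energy is left out of the electronic energies, while a hydrogen moves in this step. Gas-phase electronic energy is meant, measured from the starting form. The calculation shows a climb of 12.4 kcal/mol to the saddle point. The barrier rests on a single starting conformer. The end minus the start is 0.8 kcal/mol, too little to call one the lower.

The geometry follows the transfer of H6 atom by atom. Rh2-C6 moves from 2.57 Å through 2.20 Å in the transition state to 2.04 Å. Before the step C6-H6 is 1.08 Å, at the transition state 1.35 Å, and at the saddle point H6-O5 is 1.30 Å, after the step 0.99 Å. The angle C6-H6-O5 measures 168° in the transition structure. Rh2-O1 is 2.08 Å before the step, 2.12 Å in the transition structure and 2.20 Å after the step, and Rh2-N3 passes from 2.05 Å before the step to 2.04 Å at the transition state and to 2.04 Å after the step. The angle O1-Rh2-C6 measures 100° at the transition state, and at the transition state the angle N3-Rh2-C6 is 78°, after the step 78°.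

Set against the forecast, the verdicts read as follows. The guess for the barrier, 16.0 kcal/mol, proved 3.6 kcal/mol too high. On Rh2-C6 in the transition state the forecaster offered 2.22 Å, which is 0.02 Å too long, and on C6-H6 at the saddle point the forecaster offered 1.36 Å, which is 0.01 Å too long.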